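How far have the forming and breaking bonds come at the saddle point of the step `CN(C)C(=O)[C@H:4]([C:3]#[CH:2])[O:9][CH:7]=[CH2:5]>>CN(C)C(=O)[CH:4]=[C:3]=[CH:2][CH2:5][CH:7]=[O:9]`, and where does that stand among the steps of its class?

The bond to be made is C5-C2, and the bond to be broken is O9-C4. As drawn, from left to right, this step is a propargyl Claisen-type [3,3]-sigmatropic rearrangement to an allene.

The reactant is an ether with two different carbons on O9. On one side stands the vinyl group, in which C7 is double-bonded to the methylene end C5. On the other side stands C4, a stereocentre as drawn, which holds one hydrogen, the dimethylamide group through its carbonyl carbon, and the ethynyl group, in which C3 is triple-bonded to the terminal carbon C2. The dimethylamide group is the only substituent other than hydrogen on the reacting atoms: C2 and C7 each hold one hydrogen, C5 holds two, and C3 holds none. The new bond C5-C2 therefore joins the methylene end of the vinyl group to the terminal carbon of the ethynyl group.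

In the product, an open chain runs from the amide carbonyl carbon through C4, C3, C2 and C5 to C7. C4-C3 rises to a double bond and C3-C2 drops to a double bond, so C4, C3 and C2 make up the allene, and the dimethylamide group stays on C4. C7-O9 rises to a double bond and C5-C7 drops to a single bond, so C7 is now the carbon of an aldehyde, and C5 is a methylene group between that carbon and the allene end C2. Reactant and product are both open chains, and neither has a ring as drawn. At the saddle point, C2, C3, C4, O9, C7 and C5 form a ring of six atoms, closed by the forming C5-C2 and the breaking O9-C4.

Counted from the minimum at the reactant end of the path, the energies are electronic, at B3LYP-D3(BJ)/def2-SVP in the gas phase; how far a bond has come is measured by the share made of its change in Wiberg bond order from end to end of the path. The barrier comes to 24.1 kcal/mol, the reaction energy to -28.7 kcal/mol. The saddle point in numbers: C5-C2 2.38 Å (bond order 0.25) and O9-C4 1.86 Å (bond order 0.47). 37%: so far, on the mean, the two forming and breaking bonds have come at the saddle point; over 120 steps of the class, computed alike, the median is 38%, and the middle eight tenths run from 32% to 41%: this step lies inside that span. Of these steps the half with a reaction energy of -24.9 kcal/mol or under has its saddle points at a median of 37%, the other half at 40%: in this class the bonds have come less far at the saddle points of the more downhill steps; this step is of the more downhill half. Three classes, computed alike and ordered by their median reaction energies, each with that median and, behind it, the median of how far the bonds have come at its saddle points: 196 steps of the kind a retro-Diels-Alder loss of dinitrogen from the bicyclic adduct of an azine and an alkene: -35.2 kcal/mol, 39%; this step's own class, 120 steps: -24.9 kcal/mol, 38%; 508 steps of the kind a [1,5]-sigmatropic hydrogen shift: -3.4 kcal/mol, 49%. Within 6 points of the median of this step's class: there lie eight of ten or more of its steps, and so much a next step of the class has to allow for; less far the more downhill that next step is.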